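Let us begin with what the forecaster could see: the two structures, the bonds that change, the level, the medium and the question asked. What it could not see is any number of the calculation. We write the step on the board: `C1CC[S:8]CC1.C=C[CH2:6][Br:2]>>C=C[CH2:6][S+:8]1CCCCC1.[Br-:2]`. The step drawn here, read from left to right, is a bimolecular alkylation of a sulfide by an alkyl halide to a sulfonium salt. Partner A is `C1CC[S:8]CC1`, which bears S8, and partner B is `C=C[CH2:6][Br:2]`, which bears Br2 and C6. Partner A is a saturated ring of six atoms, five carbons and one sulfur. C6 is a methylene carbon joined to Br2 and to a vinyl group. In the same step S8-C6 forms and C6-Br2 breaks.

Now we follow the forecaster. The forecaster reasoned that S8 would attack C6 from the back side. It reasoned that C6-Br2 would stretch and ionize in that same motion. The forecaster thought that a polar continuum would stabilise the newly born ions and ease the barrier. The forecaster argued that the vinyl group would conjugate with the developing p-orbital at C6 and lower the barrier further. The forecaster judged that bromide would leave readily. The forecaster assumed that a primary C6 and the unbranched methylenes beside S8 would leave the approach open. From these points the forecaster inferred a value for the barrier in free energy, counted from the complex of the partners. The forecaster expected C6-Br2 to stretch past its normal length at the transition state. It expected S8-C6 to remain elongated relative to a finished sulfonium bond. The forecaster guessed a length for each of the two bonds. The forecaster judged that forming and breaking would run nearly synchronously. It concluded that the transition state would be central.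

Now we turn to the calculation. The path has a single stage, and its saddle point carries a single imaginary frequency of 257i cm-1. The atoms S8, C6 and Br2 enclose an angle S8-C6-Br2 of 161° at the transition state. Take the bond that must break. The optimised structures have C6-Br2 at 2.01 Å at the reactant end of the path and then C6-Br2 at 2.60 Å at the transition state. The forecast of 2.45 Å for C6-Br2 came out 0.15 Å too short, which counts as a hit. For the bond that must form we have S8-C6 at 1.85 Å at the product end of the path and S8-C6 at 2.66 Å at the transition state. The forecast of 2.35 Å for S8-C6 came out 0.31 Å too short.

We need a scale for the next question. The bond orders are of Wiberg's kind, in the IAO basis and the charges are IAO charges, at B3LYP-D3(BJ)/ma-def2-SVP (with p functions on hydrogen). How far has each bond come? The saddle point has S8-C6 with a bond order of 0.28 at the transition state and C6-Br2 with a bond order of 0.38. S8-C6 stands at 30% of its change in bond order, and C6-Br2 stands at 59% of its change in bond order. The two forming and breaking bonds have made 45% of their change in bond order on average. On the position of the saddle point, the blind forecast that the transition state would be central holds: the saddle point is central. At the transition state, C6-Br2 is further along than S8-C6. Forming and breaking are thus less synchronous than the forecaster expected.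

We turn to the electrons. On the attacking atom we note a charge of -0.01 e on S8 at the reactant end of the path and a charge of 0.20 e on S8 at the transition state. On the departing atom we note a charge of -0.15 e on Br2 at the reactant end of the path and a charge of -0.66 e on Br2 at the transition state. Counted by molecule, partner A has given up 0.27 e of charge at the transition state, and partner B has taken up 0.27 e of charge at the transition state. For the frontier orbitals, the gap from the HOMO of partner A to the LUMO of partner B at B3LYP-D3(BJ)/ma-def2-SVP (with p functions on hydrogen), 4.9 eV, is smaller than the gap from the HOMO of partner B to the LUMO of partner A at B3LYP-D3(BJ)/ma-def2-SVP (with p functions on hydrogen), 7.9 eV.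

Energies come next, so we fix the convention. Unless something else is named, an energy here is a free energy (harmonic, 1 M) at ωB97M-V/def2-TZVP on geometries from B3LYP-D3(BJ)/ma-def2-SVP (with p functions on hydrogen) in a conductor-like polarizable continuum model of acetonitrile, and a barrier is counted from the complex of the two partners; the geometries were optimised in that medium too. What does it cost to reach the shape of the saddle point? The electronic distortion energy of partner B at B3LYP-D3(BJ)/ma-def2-SVP (with p functions on hydrogen) in a conductor-like polarizable continuum model of acetonitrile, 15.2 kcal/mol, is larger than that of partner A, 0.1 kcal/mol. Then comes an electronic interaction energy of -10.0 kcal/mol between the two distorted partners at the transition state at B3LYP-D3(BJ)/ma-def2-SVP (with p functions on hydrogen) in a conductor-like polarizable continuum model of acetonitrile. The step as a whole carries a reaction energy of -8.3 kcal/mol in free energy (harmonic, 1 M) between the minima at the two ends of the path at ωB97M-V/def2-TZVP//B3LYP-D3(BJ)/ma-def2-SVP (with p functions on hydrogen) in a conductor-like polarizable continuum model of acetonitrile. That leaves the climb. Keeping the structures of the saddle point and of the minima on both sides as B3LYP-D3(BJ)/ma-def2-SVP (with p functions on hydrogen) gave them, the barrier in free energy (harmonic, 1 M) above the complex of the two partners in a conductor-like polarizable continuum model of acetonitrile is 10.7 kcal/mol at B3LYP-D3(BJ)/ma-def2-SVP (with p functions on hydrogen), 18.0 kcal/mol at M06-2X/def2-TZVP, 14.7 kcal/mol at PBE0-D3(BJ)/def2-TZVP, 18.7 kcal/mol at ωB97X-D/def2-TZVP and 18.6 kcal/mol at ωB97M-V/def2-TZVP. The blind forecast of 18.0 kcal/mol for the barrier in free energy (harmonic, 1 M) above the complex of the two partners at ωB97M-V/def2-TZVP//B3LYP-D3(BJ)/ma-def2-SVP (with p functions on hydrogen) in a conductor-like polarizable continuum model of acetonitrile came out 0.6 kcal/mol too low, which counts as a hit.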